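Bonds to make and break in `COC(=O)c1cc[c:9]([O:6]/[C:4](C)=[N:2]/C)cc1>>COC(=O)c1cc[c:9]([N:2](C)[C:4](C)=[O:6])cc1`: C9-N2 forms and C9-O6 breaks. O6-C4 rises to a double bond and C4-N2 drops to a single bond.

Reading the reactant, `C/[N:2]=[C:4](\C)[O:6][c:9]1ccc(C(=O)OC)cc1`, along the chain from the ring: C9, O6, C4, N2. The ring carbon C9 is tied to the oxygen O6, and O6 is tied to C4, which carries a methyl group and a double bond to N2. N2 carries the second methyl group. In the product, `COC(=O)c1cc[c:9]([N:2](C)[C:4](C)=[O:6])cc1`, C9 is tied directly to N2, N2 has a single bond to C4, and C4 has a double bond to O6. That makes the product an amide whose nitrogen holds three carbons: C9, C4 and its methyl carbon.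

Tracking the heteroatoms: O6 starts with two single bonds and ends with one double bond to C4. N2 starts with one double and one single bond and ends with three single bonds. C4 stays bonded to O6, N2 and its methyl group throughout, so the unit around it stays in one piece and its double bond changes place.

The benzene ring is a six-membered ring of carbons, with the ester group across from the carbon that holds the imidate oxygen. The ester group takes part in none of the bond changes. Nothing enters or leaves, so reactant and product are isomers: the aryl group passes from oxygen to nitrogen within one molecule.

How high is the saddle point on that path?

Energies are electronic, at B3LYP-D3(BJ)/def2-SVP; the barrier is counted from the minimum at the reactant end of the path; each number in a solvent rests on single points at the gas-phase geometries and is set against the gas phase; 0.5 kcal/mol or less counts as about the same.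

For the passage of C9 from O6 to N2, the calculation finds a barrier of 37.4 kcal/mol in the gas phase.

For acetonitrile, the conductor-like model lowers the barrier by 4.5 kcal/mol; SMD lowers it by 4.8 kcal/mol.

For toluene, the conductor-like model lowers the barrier by 2.4 kcal/mol; SMD lowers it by 2.7 kcal/mol.

Acetonitrile leaves the barrier 2.1 kcal/mol below where toluene leaves it, both in the conductor-like model.

Charges are IAO charges.

The labelled atoms are the ring carbon C9, the oxygen O6, the carbon C4 that bears one methyl group and the nitrogen N2 that bears the other; at them C9-N2 forms, C9-O6 breaks, O6-C4 rises to a double bond and C4-N2 drops to a single bond.

Signs aside, the labelled atoms bear about as much charge at the transition state as at the reactant end of the path.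

In every 100 steps computed alike whose labelled atoms bear about as much charge, signs aside, at the transition state, acetonitrile in the conductor-like model lowers the barrier in 46, raises it in 18 and leaves it about the same in 36: this step belongs to the 46 with the lower barrier; in SMD acetonitrile lowers this step's barrier.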